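`COC(=O)[C:2]1(C(=O)OC)[CH2:1][N:5]1c1ccc(Br)cc1`

Read from the reactant, the reacting atoms carry quite different groups. C2 bears two methyl ester groups, C1 is a plain methylene end with two hydrogens, and N5 bears a bromophenyl group. These three atoms make up the ring of the aziridine, and that ring has three members. The step as drawn is `COC(=O)[C:2]1(C(=O)OC)[CH2:1][N:5]1c1ccc(Br)cc1>>COC(=O)[C-:2](C(=O)OC)[N+:5](c1ccc(Br)cc1)=[CH2:1]`.

The step drawn here, read from left to right, is a ring opening of an aziridine to an azomethine ylide.

The drawing asks for one bond to break, C2-C1, the ring bond between the carbon with the two ester groups and the methylene end. No new bond between separate atoms appears, and N5 stays attached to both carbons. In the product, N5-C1 rises to a double bond, N5 has a formal positive charge and C2 has a formal negative charge. The two ester groups stay on C2, and the bromophenyl group stays on N5. Neither group is drawn with any change of its own.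

Bond orders are Wiberg bond orders in the IAO basis and charges are IAO charges, at B3LYP-D3(BJ)/def2-SVP. Several questions now stand open. How stretched is the breaking bond at the saddle point? How much of its bonding is left there, and what has happened along N5-C1? Does negative charge gather on C2, the atom that bears the formal negative charge in the product? Where does the saddle point lie between the two ends, how high is it, and where does the step finish?

Along the path, the ring bond goes from C2-C1 at 1.50 Å at the reactant end of the path to C2-C1 at 2.02 Å at the transition state. The saddle point itself has a single imaginary frequency of 501i cm-1. Its bonding shows a C2-C1 bond order of 0.50 at the transition state beside an N5-C1 bond order of 1.27. C2-C1 has covered 58% of the way to its product bond order.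

Now the charges, each taken at both points of the path. The calculation places C2 with a charge of 0.02 e at the reactant end of the path beside C2 with a charge of -0.08 e at the transition state. For the methylene end, the comparison sets C1 with a charge of -0.14 e at the reactant end of the path beside C1 with a charge of -0.09 e at the transition state.

As for the position on the path, the saddle point is central.

That leaves the energies. Energies are given in electronic energy at ωB97M-V/def2-TZVP//B3LYP-D3(BJ)/def2-SVP in the gas phase, unless something else is named, and a barrier is counted from the reactant at its lowest located minimum. Across the functionals tried, with the saddle point and the minima on both sides kept as optimised at B3LYP-D3(BJ)/def2-SVP, the barrier in electronic energy above the reactant at its lowest located minimum in the gas phase comes to 28.6 kcal/mol at B3LYP-D3(BJ)/def2-SVP, 29.3 kcal/mol at B3LYP/6-31G(d), 36.2 kcal/mol at M06-2X/6-31G(d), 34.1 kcal/mol at ωB97X-D/def2-TZVP and 34.9 kcal/mol at ωB97M-V/def2-TZVP.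

What does a continuum medium do to that climb? In one treatment, going from the gas phase to a conductor-like polarizable continuum model of acetonitrile at B3LYP-D3(BJ)/def2-SVP, in electronic energy, lowers the barrier, counted from the reactant at its lowest located minimum, by 2.1 kcal/mol. In the other, going from the gas phase to the SMD (solvation model based on density) continuum model of acetonitrile at B3LYP-D3(BJ)/def2-SVP, in electronic energy, moves the barrier, counted from the reactant at its lowest located minimum, by 1.0 kcal/mol, which counts as about the same.

For the end of the step, the calculation gives a 12.6 kcal/mol reaction energy in electronic energy between the separate, relaxed molecules of the two sides at ωB97M-V/def2-TZVP//B3LYP-D3(BJ)/def2-SVP in the gas phase.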